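Bonds to account for in `C1CC1[C:4](C1CC1)=[S+:9][O-:6].C[C:1]#[C:3]Br>>C[C:1]1=[C:3](Br)[O:6][S:9][C:4]1(C1CC1)C1CC1`: C4-C1 and O6-C3 are the two new ones. C4-S9 drops to a single bond, and C1-C3 drops to a double bond. O6-S9 is drawn single on both sides, so the drawing gives it no change.

Now the partners, atom by atom. In the first molecule, carbon C4 carries two cyclopropyl groups and is double-bonded to sulfur S9, and S9 carries oxygen O6. As drawn, S9 has a formal plus charge and O6 a formal minus charge. So C4, S9 and O6 make a chain of three atoms with C4 and O6 at its ends. The second molecule is an alkyne: C1 carries a methyl group, C3 carries bromine, and the triple bond C1-C3 lies between them.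

Counting atoms for the new ring: three from the chain, two from the alkyne. The ends of the chain close onto the ends of the triple bond. O6 lands on the carbon that bears bromine, and C4 lands on the carbon that bears the methyl group.

In the product the ring runs C1, C3, O6, S9, C4 and back to C1, which makes five ring atoms. The formal charges are gone. C4 has four single bonds in the product: to S9, to C1 and to the two cyclopropyl groups. Neither cyclopropyl ring is touched, and the bromine stays on C3. The methyl group stays on C1.

The step has one saddle point, and at it the reacting atoms form a ring of five atoms.

Energies are electronic, at B3LYP-D3(BJ)/def2-SVP; the barrier is counted from the complex of the two partners; each number in a solvent rests on single points at the gas-phase geometries and is set against the gas phase; 0.5 kcal/mol or less counts as about the same. The calculation gives this step a barrier of 23.7 kcal/mol in the gas phase. In acetonitrile the conductor-like model raises the barrier by 1.7 kcal/mol and SMD raises it by 0.9 kcal/mol. In toluene the conductor-like model raises the barrier by 0.9 kcal/mol and SMD raises it by 0.5 kcal/mol: the second counts as about the same as in the gas phase. In the conductor-like model the barrier comes out 0.8 kcal/mol higher in acetonitrile than in toluene. Charges are IAO charges. The labelled atoms are C4, S9 and O6 of the first molecule and the alkyne carbons C1 and C3, and at them C4-C1 and O6-C3 form, C4-S9 drops to a single bond and C1-C3 drops to a double bond. Signs aside, the labelled atoms bear 0.44 e less charge at the transition state than at the reactant end of the path. Take 100 steps computed alike whose labelled atoms bear over 0.10 e less charge, signs aside, at the transition state: acetonitrile in the conductor-like model lowers the barrier in 31 of them, leaves it about the same in 35 and raises it in 34; this step is among the 34 with the higher barrier; in SMD acetonitrile raises this step's barrier. Oxidised sulfur needs a larger basis than def2-SVP. B3LYP-D3(BJ)/def2-SVP puts this step's gas-phase barrier too low: on the same geometries ωB97M-V/def2-TZVP gives 31.4 kcal/mol.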